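Study notes on one step, starting from the drawing: `Br[C:1]#[CH:7].C[S:2][OH:8]>>C[S@@:2]([C:1](Br)=[CH2:7])=[O:8]`. On the left, C1 carries the bromine and is triple-bonded to C7, and C7 carries a hydrogen of its own. In the other molecule, S2 carries a methyl group and is bonded to O8, and O8 carries H8. On the right, S2 is bonded to C1, the carbon with the bromine, and keeps its methyl group and O8, while C7 now carries two hydrogens, one of them the former H8. Partner A is `[CH:7]#[C:1]Br`, which bears C1 and C7, and partner B is `C[S:2][OH:8]`, which bears S2, H8 and O8. The step drawn here, read from left to right, is a syn addition of a sulfenic acid to an alkyne over five centres, giving the vinyl sulfoxide.

Bond bookkeeping: C7-H8 forms, C1-S2 forms, O8-H8 breaks. That makes two new bonds and one lost bond, all in the same step. The link between C1 and C7 is drawn triple on the left and double on the right, and the link between S2 and O8 is drawn single on the left and double on the right.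

The open questions are these. How long are the three bonds at the transition state? How far has each one come, and do the two bonds at H8 change at the same pace? Where does the saddle point lie between the two ends? Which partner gives electrons? What does it cost to bend each molecule into shape, how high is the barrier, and where does the step end?

Geometry comes first. The transition state has lengths of 1.62 Å for C7-H8 and 2.37 Å for C1-S2 and 1.07 Å for O8-H8 at the transition state. For scale, the ends of the path give an O8-H8 distance of 0.97 Å at the reactant end of the path, a C7-H8 distance of 1.10 Å at the product end of the path and a C1-S2 distance of 1.84 Å.

Next, bond orders, for the progress of each bond. Bond orders are Wiberg bond orders in the IAO basis and charges are IAO charges, at B3LYP-D3(BJ)/def2-SVP. The saddle point has a bond order of 0.23 for C7-H8 at the transition state, a bond order of 0.36 for C1-S2 and a bond order of 0.63 for O8-H8. The link between the two carbons stands at a bond order of 2.44 for C7-C1. Turning to progress, C7-H8 has covered 24% of the way to its product bond order, and O8-H8 has covered 25% of the way to its product bond order. For the carbon-sulfur bond, C1-S2 has covered 43% of the way to its product bond order. Setting that bond beside the other two, C1-S2 is further along than C7-H8 at the transition state, and C1-S2 is further along than O8-H8 at the transition state. And the two bonds at H8? O8-H8 and C7-H8 are about equally far along at the transition state, and along the path O8-H8 and C7-H8 change together.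

Now the place of the saddle point. On average the three forming and breaking bonds stand at 30% of their change in bond order at the transition state, and the saddle point is early. How many stages does the path have? The path runs in one stage.

Which way does charge flow between the partners? Partner B has given up 0.23 e of charge at the transition state, and partner A has taken up 0.23 e of charge at the transition state.

Now the energies. The level is ωB97M-V/def2-TZVP//B3LYP-D3(BJ)/def2-SVP in the gas phase, the energies are given in electronic energy and a barrier is counted from the separated molecules, unless something else is named. Getting over the saddle point takes a 10.1 kcal/mol barrier at ωB97M-V/def2-TZVP//B3LYP-D3(BJ)/def2-SVP in the gas phase, in electronic energy, above the separated molecules. What does the bending cost? The electronic distortion energy of partner A at B3LYP-D3(BJ)/def2-SVP in the gas phase, 17.7 kcal/mol, is larger than that of partner B, 8.3 kcal/mol. The 17.7 kcal/mol of electronic energy to distort partner A, the 8.3 kcal/mol of electronic energy to distort partner B and the electronic interaction energy of -21.9 kcal/mol between them add up to the barrier of 4.1 kcal/mol in electronic energy above the separated molecules at B3LYP-D3(BJ)/def2-SVP in the gas phase. The step closes with a reaction energy of -38.1 kcal/mol at ωB97M-V/def2-TZVP//B3LYP-D3(BJ)/def2-SVP in the gas phase, in electronic energy, between the separate, relaxed molecules of the two sides.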